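`CCC(=O)[C:7]1=[C:10](C)[N:4](C)[C:6](=[O:1])[C:8]1=[O:9]`

How high is the barrier of the step below, and how does that number depend on the starting point of the count and on the level of theory? The five-membered ring of the reactant holds N4, C6, C8, C7 and C10. C6 is a carbonyl carbon bearing O1, and it is bound to N4 and C8. C8 is a second carbonyl carbon, bearing O9. N4 carries a methyl group, C10 carries another, and C7 carries a propanoyl group. The step as drawn is `CCC(=O)[C:7]1=[C:10](C)[N:4](C)[C:6](=[O:1])[C:8]1=[O:9]>>CCC(=O)[C:7](/[C:10](C)=[N:4]/C)=[C:8]=[O:9].[C-:6]#[O+:1]`. As drawn, from left to right, this step is a loss of carbon monoxide from a pyrrole-2,3-dione to an imidoylketene. Both ring bonds of C6 break, N4-C6 and C6-C8, so C6 leaves with O1 as carbon monoxide. N4-C10 rises to a double bond, C8-C7 rises to a double bond, C6-O1 rises to a triple bond, and C7-C10 drops to a single bond.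

The forecaster reasoned that C6-C8 would be a weak link between two carbonyl carbons. It reasoned that carbon monoxide would be an exceptionally stable leaving fragment. It thought that the lone pair on N4 would shift toward C10 and that this would ease the breaking of N4-C6. The forecaster concluded that the loss of so stable a small molecule would still need vigorous heating. For the overall energy, the ketene was expected to gain from conjugation with the imine and the acyl group. The forecaster reasoned that losing the lactam conjugation would cost energy. It also reasoned that turning two carbonyls into a ketene and carbon monoxide would cost energy. The forecaster concluded that the step would be uphill in electronic energy.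

Now to the energy of the saddle point. Energies are given in electronic energy at ωB97M-V/def2-TZVP//B3LYP-D3(BJ)/def2-SVP in the gas phase, unless something else is named, and a barrier is counted from the reactant at its lowest located minimum. The calculation gives a 46.1 kcal/mol barrier in electronic energy above the reactant at its lowest located minimum at ωB97M-V/def2-TZVP//B3LYP-D3(BJ)/def2-SVP in the gas phase. The blind forecast of 32.0 kcal/mol for the barrier in electronic energy above the reactant at its lowest located minimum at ωB97M-V/def2-TZVP//B3LYP-D3(BJ)/def2-SVP in the gas phase lies 14.1 kcal/mol under the calculated value.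

A second starting point yields a 46.1 kcal/mol barrier in electronic energy above the minimum at the reactant end of the path at ωB97M-V/def2-TZVP//B3LYP-D3(BJ)/def2-SVP in the gas phase.

Turning to the level of theory, keeping the structures of the saddle point and of the minima on both sides as B3LYP-D3(BJ)/def2-SVP gave them, the barrier in electronic energy above the reactant at its lowest located minimum in the gas phase is 50.5 kcal/mol at B3LYP-D3(BJ)/def2-SVP, 47.2 kcal/mol at B3LYP-D3(BJ)/6-31G(d), 44.2 kcal/mol at B3LYP-D3(BJ)/def2-TZVP, 50.6 kcal/mol at ωB97X-D/6-311+G(d,p) and 46.1 kcal/mol at ωB97M-V/def2-TZVP. Taking the shifts one at a time, going from B3LYP-D3(BJ)/def2-SVP to B3LYP-D3(BJ)/6-31G(d)//B3LYP-D3(BJ)/def2-SVP, in electronic energy in the gas phase, lowers the barrier, counted from the reactant at its lowest located minimum, by 3.3 kcal/mol. Next, going from B3LYP-D3(BJ)/def2-SVP to B3LYP-D3(BJ)/def2-TZVP//B3LYP-D3(BJ)/def2-SVP, in electronic energy in the gas phase, lowers the barrier, counted from the reactant at its lowest located minimum, by 6.3 kcal/mol. Finally, going from B3LYP-D3(BJ)/def2-SVP to ωB97X-D/6-311+G(d,p)//B3LYP-D3(BJ)/def2-SVP, in electronic energy in the gas phase, moves the barrier, counted from the reactant at its lowest located minimum, by 0.1 kcal/mol, which counts as about the same.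

What remains is where the step leads. The path ends with a 31.6 kcal/mol reaction energy in electronic energy between the minima at the two ends of the path at ωB97M-V/def2-TZVP//B3LYP-D3(BJ)/def2-SVP in the gas phase. The geometry's own level assigns a 41.1 kcal/mol reaction energy in electronic energy between the minima at the two ends of the path at B3LYP-D3(BJ)/def2-SVP in the gas phase. The products, once apart, come with a 34.0 kcal/mol reaction energy in electronic energy between the separate, relaxed molecules of the two sides at ωB97M-V/def2-TZVP//B3LYP-D3(BJ)/def2-SVP in the gas phase. The blind forecast of 9.0 kcal/mol for the reaction energy in electronic energy between the separate, relaxed molecules of the two sides at ωB97M-V/def2-TZVP//B3LYP-D3(BJ)/def2-SVP in the gas phase lies 25.0 kcal/mol under the calculated value.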